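The reactant side shows an oxetane, a ring of four atoms with one oxygen, whose carbon next to the ring oxygen bears a hydrogen and a hydroxymethyl group. On the product side that carbon bears the hydroxyl group and a methyl group: `C1C[C@H:1]([CH2:8][OH:6])O1>>C1C[C@@:1]([OH:6])([CH3:8])O1`. In the same step C8-H1 and O6-C1 form, while C1-H1 and O6-C8 break; the reacting atoms form a ring of four atoms at the transition state.

Reactant end of the path, transition state, product end: in that order, the Wiberg orders (IAO basis, at B3LYP-D3(BJ)/def2-SVP) of the bonds that change: C8-H1 0.00, 0.41, 0.96; O6-C1 0.03, 0.19, 0.99; C1-H1 0.93, 0.27, 0.00; O6-C8 0.99, 0.35, 0.03.

C1-H1 is the bond from the ring carbon to its only hydrogen, and O6-C1 is the new bond from the hydroxyl oxygen to that same carbon. In the calculation, of the bonds that form or break, C1-H1, which breaks, has come furthest at the transition state, 72% of its change in bond order, and O6-C1, which forms, least, 16%. In the mode that belongs to the single imaginary frequency of 1301i cm-1 at the transition state, C8-H1 has the largest share of the stretching of the four forming and breaking bonds: 47%.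

In e, and once more in the order reactant end of the path, transition state, product end, the named atoms bear these IAO charges, at B3LYP-D3(BJ)/def2-SVP: H1 0.12, -0.09, 0.14; C1 0.10, 0.37, 0.42; O6 -0.54, -0.80, -0.52; C8 -0.03, -0.17, -0.41.

O6 is the oxygen of the hydroxyl group, which keeps its own hydrogen on both sides of the drawing, and H1 is the hydrogen that leaves the ring carbon for the exocyclic methylene carbon. According to the computed charges, O6 is more negative at the transition state than at either end of the path: by 0.26 e than at the reactant end, by 0.28 e than at the product end; H1 is more negative at the transition state than at either end of the path: by 0.21 e than at the reactant end, by 0.23 e than at the product end. C1 is the stereocentre of the oxetane, bonded to the ring oxygen, to a ring methylene group and to the exocyclic carbon C8. For this atom the calculation finds that on the way to the transition state C1 has become more positive by 0.27 e: the largest such shift among the named atoms.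

Reactant end of the path, transition state, product end: in that order, the sum of the Wiberg orders of the changing bonds that end at one atom: O6 (O6-C1 and O6-C8): 1.02, 0.54, 1.02, the transition state's the lowest of the three; H1 (C8-H1 and C1-H1): 0.93, 0.68, 0.96, the transition state's the lowest of the three; C1 (O6-C1 and C1-H1): 0.96, 0.46, 0.99, the transition state's the lowest of the three. Lowest at the transition state, by 0.10 or more against both ends, in 95, neither lowest nor highest by that much in 5, highest in 0: that is how the sum of the orders of an atom's changing bonds stands in every 100 named atoms, in the steps computed for this set as this one was, that have two or more such bonds and are more negative at the transition state than at either end of the path; O6 is among the 95 with the lowest sum at the transition state; H1 is among the 95 with the lowest sum at the transition state.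

For the exchange of hydrogen and hydroxyl group between C1 and C8, the computed path has a barrier in electronic energy above the minimum at the reactant end of the path at ωB97M-V/def2-TZVP//B3LYP-D3(BJ)/def2-SVP in the gas phase that comes to 98.8 kcal/mol.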